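A methyl group on one ring carbon and an amide group on one alkene carbon sit at the reacting atoms in `C[c:2]1[n:3][cH:10][cH:5][n:11][n:9]1.NC(=O)[CH:1]=[CH2:8]>>C[C@@:2]12[N:3]=[CH:10][C@@H:5]([N:11]=[N:9]1)[C@@H:1](C(N)=O)[CH2:8]2`. As drawn, from left to right, this step is a Diels-Alder reaction of an azine with an alkene. The azine `C[c:2]1[n:3][cH:10][cH:5][n:11][n:9]1` is a six-membered ring of three nitrogen and three carbon atoms, and the alkene `[CH2:8]=[CH:1]C(N)=O` is acrylamide. The methyl group stands on C2, which lies between N3 and N9 in the ring. C5, opposite C2, carries one hydrogen and has N11 and C10 as its ring neighbours. In the alkene, C1 bears the amide group and one hydrogen, and C8 is a methylene end. The product `C[C@@:2]12[CH2:8][C@H:1](C(N)=O)[C@@H:5]([CH:10]=[N:3]1)[N:11]=[N:9]2` is one bicyclic molecule with C2 and C5 as its bridgeheads, linked by three two-atom bridges: N3 and C10, N9 and N11, C8 and C1. Two bonds form: C2-C8 forms between the methyl-bearing carbon and the methylene end, and C5-C1 forms between the ring carbon with its hydrogen and the amide-bearing carbon. No bond breaks as drawn. C8-C1 drops to a single bond. N9-N11 rises to a double bond, and N3-C10 rises to a double bond. C2-N3, C2-N9, N11-C5 and C10-C5 each drop to a single bond. Both levels are run on one set of geometries, from B3LYP-D3(BJ)/def2-SVP; a reaction energy is the difference between the separate, relaxed molecules of the two sides; the energies are electronic, in the gas phase. From B3LYP-D3(BJ)/def2-SVP to ωB97M-V/def2-TZVP this step's reaction energy goes from -14.9 kcal/mol to -18.2 kcal/mol; that is a shift of -3.3 kcal/mol. In this class, with 586 steps counted, the median shift is -3.8 kcal/mol and eight of ten fall between -5.1 kcal/mol and -2.7 kcal/mol; this step, one of those counted, lies inside that span. For a further step of this class, the class's rule gives that step's reaction energy at ωB97M-V/def2-TZVP as the one at B3LYP-D3(BJ)/def2-SVP less 3.8 kcal/mol, allowing 1.3 kcal/mol, that span's farthest reach from its median; what the margin covers is the shift's spread among the counted steps, not the error of either level. Worked on this step, -14.9 kcal/mol less 3.8 kcal/mol makes -18.7 kcal/mol; at ωB97M-V/def2-TZVP the calculation gives -18.2 kcal/mol, 0.5 kcal/mol away, inside the margin.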